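At the reactant end of the path, before any bond has started to change, the molecule is the bicycle `C[C@@H]1[C@@H](C(=O)N(C)C)[C@H:2]2[CH:8]=[CH:6][C@@H:7]1[N:9]=[N:5]2`. The whole step, as drawn, is `C[C@@H]1[C@@H](C(=O)N(C)C)[C@H:2]2[CH:8]=[CH:6][C@@H:7]1[N:9]=[N:5]2>>C[C@@H]1[C@@H](C(=O)N(C)C)[CH:2]=[CH:8][CH:6]=[CH:7]1.[N:9]#[N:5]`. As drawn, from left to right, this step is a retro-Diels-Alder loss of dinitrogen from the bicyclic adduct of an azine and an alkene.

In the reactant, C2 and C7 are the two bridgehead carbons, and three bridges of two atoms each run between them. One bridge consists of N5 and N9, joined by a double bond, with N5 bonded to C2 and N9 bonded to C7. A second consists of C8 and C6, also joined by a double bond, with C8 bonded to C2 and C6 bonded to C7. The third consists of two saturated carbons bonded to each other, and these carry the substituents. The carbon bonded to C2 bears the dimethylamide group, attached through its carbonyl carbon, and the carbon bonded to C7 bears a methyl group. Each of these two carbons also holds one hydrogen. C2, C7, C8 and C6 each hold one hydrogen and no other substituent, so the groups stand on the neighbours of the bridgeheads and on none of the reacting atoms.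

Two bonds break, C7-N9 and N5-C2, and no new connection between atoms forms. Both are single bonds from a bridgehead carbon to a nitrogen. Their surroundings differ at the next carbon along: the dimethylamide-bearing carbon at C2, the methyl-bearing carbon at C7. The two nitrogens leave as dinitrogen, `[N:9]#[N:5]`, and N9-N5 goes from the drawn double bond to a triple bond. In the carbon ring that remains, C2-C8 rises to a double bond, C7-C6 rises to a double bond, and C8-C6 drops to a single bond. That ring is `C[C@H]1[CH:7]=[CH:6][CH:8]=[CH:2][C@@H]1C(=O)N(C)C`, six-membered, with its two double bonds joined through C8-C6. The carbons bearing the methyl and dimethylamide groups are drawn alike on both sides of the arrow, apart from their neighbours C7 and C2 becoming alkene carbons.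

The drawing settles which bonds change and where the groups stand. It leaves open how far C7-N9 and N5-C2 have gone at the saddle point. The path followed from that saddle point down to both ends supplies the answer.

A bond's progress is the share made of its change in Wiberg bond order from end to end of the path; the energies, electronic, in the gas phase, at B3LYP-D3(BJ)/def2-SVP, count from the minimum at the reactant end of the path. 6.7 kcal/mol is the barrier, -37.2 kcal/mol the reaction energy. At the saddle point C7-N9 measures 1.80 Å (bond order 0.61) and N5-C2 measures 1.84 Å (bond order 0.58). There the two breaking bonds have come 36% of their way on the mean; in its class, 376 steps computed alike, the median is 39% and eight of ten lie between 36% and 42%: this step lies at the lower edge of that span, within a point of its end. Of these steps the half with a reaction energy of -35.3 kcal/mol or under has its saddle points at a median of 38%, the other half at 39%: within a point of each other: in this class the two halves do not part; this step is of the more downhill half. Its class beside two others computed alike, in the order of their median reaction energies; each gives that median and the median of how far the bonds have come at the saddle points: this step's own class, 376 steps: -35.3 kcal/mol, 39%; 72 steps of the kind a 1,3-dipolar cycloaddition of a nitrone to an imine: -11.8 kcal/mol, 44%; 59 steps of the kind a loss of dinitrogen from a diazirine to a carbene: +3.0 kcal/mol, 39%. Within 3 points of the median of this step's class: there lie eight of ten or more of its steps, and so much a next step of the class has to allow for. At the more reliable ωB97M-V/def2-TZVP the median reaction energy for the loss of dinitrogen from a diazirine to a carbene would be about -2 kcal/mol in place of +3.0 kcal/mol, so over half of the steps counted for it are downhill, not uphill.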